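Which bonds change in the step `O=[C:7]1[CH2:6][CH2:9][C@H:5]1F>>O=[C:7]=[CH:5]F.[CH2:6]=[CH2:9]`, and how does this step stand within its class? Fluorine and one hydrogen sit on C5, the ring carbon next to the carbonyl carbon C7, and the drawing gives C5 a defined stereo configuration, while C6 and C9 each carry two hydrogens. As drawn, from left to right, this step is a [2+2] cycloreversion of a cyclobutanone to a ketene and an alkene. The reactant is a four-membered ring of C7, C6, C9 and C5, with its carbonyl oxygen on C7. The bonds C5-C9 and C6-C7 break. Two molecules stand on the product side. One is the fluoroketene, in which C5-C7 rises to a double bond and C7 carries the oxygen by a double bond. The other is ethene, made of C6 and C9 alone, in which C9-C6 rises to a double bond. The stereocentre at C5 is gone in the fluoroketene, where C5 is a doubly bonded carbon bearing fluorine and hydrogen. Reaction energies are differences between the separate, relaxed molecules of the two sides; electronic energies in the gas phase are used throughout; both levels are run on one set of geometries, from B3LYP-D3(BJ)/def2-SVP. The reaction energy of this step is 42.5 kcal/mol at M06-2X/def2-TZVP, 44.0 kcal/mol at ωB97M-V/def2-TZVP: a shift of +1.5 kcal/mol. In this class, with 53 steps counted, the same change of level shifts the reaction energy by +2.3 kcal/mol in the median, by +2.0 kcal/mol to +2.7 kcal/mol in eight of ten; among those counted, this step lies under that span. On a further step of the class, add 2.3 kcal/mol to the value at M06-2X/def2-TZVP, and the result estimates that step's reaction energy at ωB97M-V/def2-TZVP, usually to within 0.4 kcal/mol, as far as that span reaches from the median; it is the shift's spread that the margin measures: how near either level comes to the true value is another matter. Worked on this step, 42.5 kcal/mol plus 2.3 kcal/mol makes 44.8 kcal/mol, where ωB97M-V/def2-TZVP gives 44.0 kcal/mol; the difference, 0.8 kcal/mol, is outside the margin.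

How often such an estimate holds was counted on some computed cases of the class; for further cases it may hold less often.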